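`C[C:9](=[C:4](C)C)[NH2:8].N[N:3]=[CH2:1]>>[H]/[N:8]=[C:9](\C)[C:4](C)(C)[CH2:1][NH:3]N`

As drawn, an enamine with an amino group on a fully methylated double bond meets a hydrazone of a methylene carbon. C4-C1 forms, H8-N3 forms, and N8-H8 breaks, around a ring of six reacting atoms. Of the new bond between the dimethyl-bearing alkene carbon and the methylene carbon, the new bond from hydrogen to the hydrazone nitrogen, and the old bond from hydrogen to the amino nitrogen, which has come furthest at the transition state?

In the names used from here on, partner A is `C[C:4](C)=[C:9](C)[NH2:8]`, which bears C4, H8, N8 and C9, and partner B is `[CH2:1]=[N:3]N`, which bears C1 and N3. For the starting geometry of the two molecules, at the reactant end of the path the two partners lie side by side in one complex.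

Reactant end of the path, transition state, product end: in that order, the Wiberg orders (IAO basis, at B3LYP-D3(BJ)/def2-SVP) of the bonds that change: C4-C1 0.00, 0.55, 0.94; H8-N3 0.00, 0.30, 0.88; N8-H8 0.88, 0.60, 0.02; C9-C4 1.71, 1.24, 0.96; C9-N8 1.13, 1.43, 1.91; C1-N3 1.89, 1.38, 1.03.

C4 is the alkene carbon with two methyl groups, C1 is the methylene carbon of the hydrazone, and N8 is the amino nitrogen that holds H8; among the bonds that form or break the one furthest along at the transition state is C4-C1, which forms, at 59% of its change in bond order; the one least far along is N8-H8, which breaks, at 32%.

Again reactant end, transition state, product end of the path: the named atoms' IAO charges, at B3LYP-D3(BJ)/def2-SVP, in e: C4 -0.09, -0.02, 0.02; C9 0.11, 0.17, 0.19; N8 -0.50, -0.43, -0.45; H8 0.25, 0.25, 0.25; N3 -0.15, -0.31, -0.32; C1 -0.19, -0.13, -0.13.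

N3 is the doubly bonded nitrogen of the hydrazone, set between the methylene carbon and the terminal amino group, and on the way to the transition state N3 has become more negative by 0.16 e: the largest such shift among the named atoms. By the transition state the larger part of the shift in charge on the named atoms has taken place. Counting every atom of the enamine, methyl groups included, partner A as a whole bears a net charge of +0.21 e at the transition state: it has given up that much negative charge to the other partner. Reactant end of the path, transition state, product end: in that order, the sum of the Wiberg orders of the changing bonds that end at one atom: N3 (H8-N3 and C1-N3): 1.89, 1.68, 1.91, the transition state's the lowest of the three.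

For joining the enamine carbon to the methylene carbon while H8 crosses from nitrogen to nitrogen, the calculation finds a barrier in electronic energy above the separated molecules at ωB97M-V/def2-TZVP//B3LYP-D3(BJ)/def2-SVP in the gas phase that comes to 23.8 kcal/mol.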